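What happens in this step, and how high is its barrier?

Start with what is drawn, `C1C[CH:4]([OH:8])C1>>[H][H].C1C[C:4](=[O:8])C1`: the reacting carbon C4 carries the hydroxyl oxygen O8 and the hydrogen H4, and H8 sits on O8. Sorted by what happens to the bonds, this step stands with steps that start from one molecule, from two public data sets, recomputed at one level, in which likewise a hydrogen-hydrogen bond forms, a carbon-hydrogen bond breaks, a hydrogen-oxygen bond breaks and a carbon-oxygen single bond becomes a double bond. In the steps of one class the same bonds change and the same ones share an atom; the members have at most 9 non-hydrogen atoms.

The molecule on the left is cyclobutanol, a saturated ring of four carbon atoms bearing one hydroxyl group. C4 is the ring carbon that holds this group, and the ring atoms bonded to it are two methylene carbons; a third methylene carbon links those two. O8 is bonded to C4 and H8 alone, and H4 to C4 alone. On the right stand two molecules, dihydrogen and cyclobutanone. Between the two sides C4-H4 breaks and O8-H8 breaks, and in the same step the new bond H8-H4 forms, between the hydrogen that was on carbon and the hydrogen that was on oxygen. O8-C4 rises to a double bond. At the saddle point the reacting atoms C4, H4, H8 and O8 form a ring of four atoms. New in cyclobutanone is the carbonyl group at C4, where neither C4 nor O8 bears a hydrogen.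

B3LYP-D3(BJ)/def2-SVP for energies, geometries and harmonic frequencies alike, an ideal gas at 298.15 K and 1 atm; in this class one molecule passes through the saddle point, and barriers count from the minimum at the reactant end of the path. A free energy of activation holds more than the electronic barrier: the changes in zero-point energy and thermal enthalpy, and the entropy change times minus the temperature. The electronic barrier of this step, 84.7 kcal/mol, becomes 78.8 kcal/mol in free energy: the correction amounts to -5.9 kcal/mol. 102 of this class's steps give a median correction of -5.9 kcal/mol; their middle four fifths span -6.9 kcal/mol to -5.4 kcal/mol; the step told here lies inside that range. A margin of 1.0 kcal/mol around the electronic barrier less 5.9 kcal/mol took in at least four in five of these steps: keep it for a further step. Checked on this step itself: 78.8 kcal/mol from the rule, 78.8 kcal/mol from the calculation, a distance of 0.0 kcal/mol, inside the margin.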